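`[Rh+2:6]<-1<-2<-3<-4(<-[cH]5[cH-]1[cH]4[cH]2[cH]53)(<-[n:3]1c2c(ccc(C)n2)c(cc1-c1sc2c([cH:5]1)cccc2)O)[O:4]C(=[O:1])C`

A: On both sides of the step the rhodium keeps its carbon ring and stays on N3 of the naphthyridine, and the hydroxyl, the methyl and the benzothiophene all remain on that ligand. Here is the step: `[Rh+2:6]<-1<-2<-3<-4(<-[cH]5[cH-]1[cH]4[cH]2[cH]53)(<-[n:3]1c2c(ccc(C)n2)c(cc1-c1sc2c([cH:5]1)cccc2)O)[O:4]C(=[O:1])C>>[Rh+2:6]<-1<-2<-3<-4<-5([c:5]6c7c(cccc7)sc6-c6cc(c7c([n:3]56)nc(cc7)C)O)(<-[O:4]=C([OH:1])C)<-[cH-]5[cH]4[cH]3[cH]1[cH]25`

B: Arrows in the drawing mark ligand atoms that lend electrons to the metal, and neighbouring carbons with arrows are held side-on as one unit.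

A: Where do the numbers come from?

B: The neural network potential OrbMol v2 produced both geometries and energies.

A: What sits on the metal?

B: At the start Rh6 carries cyclopentadienyl and acetate. O4 is the acetate oxygen on the metal, and O1 is its carbonyl oxygen.

A: Which atoms move?

B: In the drawing Rh6-C5 and H5-O1 form while C5-H5 breaks. C5 belongs to the thiophene ring, next to the carbon that carries the naphthyridine. The new bond completes a ring through Rh6, N3 and C5, and the acetate ends as acetic acid held through O4.

A: What kind of step is this?

B: The drawing shows a metalation of an aromatic carbon by rhodium, with the proton passed to a bound carboxylate.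

A: Does C5 already feel the metal before the step?

B: At the start C5 touches Rh6, although the drawing gives no bond. Rh6-C5 moves from 2.42 Å at the start to 2.19 Å at the transition state and to 2.02 Å at the end.

A: How far has the hydrogen travelled along the way?

B: C5-H5 is 1.08 Å at the start and 1.27 Å at the saddle. H5-O1 is 1.37 Å at the transition state and 0.98 Å at the end. The angle C5-H5-O1 measures 171° in the transition state.

A: What do the other atoms on the metal do?

B: Rh6-N3 is 2.09 Å at the start, 2.10 Å at the saddle and 2.10 Å at the end. At the start Rh6-O4 is 2.04 Å, at the saddle point 2.07 Å, at the end 2.14 Å.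

A: And the angles at rhodium?

B: At the saddle point the angle N3-Rh6-C5 is 78°, at the end 78°. The angle O4-Rh6-C5 is 98° at the transition state.

A: What is the overall charge?

B: The system holds one positive charge, with no counterion.

A: How were the energies refined?

B: OrbMol v2 approximates ωB97M-V/def2-TZVPD, and a small network taught at this level on similar steps corrected the electronic energies.

A: Which form is the zero of the scale?

B: The start is the form with one carboxylate arm free, and the cost of reaching it from the chelate is left out. Gas-phase electronic energy is meant, counted from the starting form. This step has a barrier of 9.3 kcal/mol. The barrier rests on one starting conformer.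

A: Where does the step finish?

B: The second minimum sits 10.1 kcal/mol below the first, which leaves 19.4 kcal/mol for the reverse step.

A: Is any term missing from these energies?

B: Electronic energies include no zero-point energy, and a hydrogen moves in this step.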